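What happens to the bonds when this propargyl sulfinate rearranges, and how high is its barrier?

Begin with the groups around the reacting atoms in the reaction as drawn: `C[S@@:2](=O)[O:8][CH2:5][C:9]#[C:3]c1ccc(Cl)cc1>>C[S:2](=O)(=[O:8])[C:3](c1ccc(Cl)cc1)=[C:9]=[CH2:5]`. As drawn, from left to right, this step is a [2,3] rearrangement of a propargyl sulfinate to an allenyl sulfone.

In `C[S@@:2](=O)[O:8][CH2:5][C:9]#[C:3]c1ccc(Cl)cc1`, S2 is a stereocentre carrying a methyl group, a doubly bonded oxygen and O8, the singly bonded oxygen that links it to the methylene carbon C5. C5 stands next to the alkyne carbon C9, and the other alkyne carbon, C3, carries the para-chlorophenyl group. The chain S2, O8, C5, C9, C3 joins the two atoms that must bond. C3-S2 forms, and C5-O8 breaks. At the saddle point these five atoms form a ring. O8-S2 rises to a double bond, and so does C9-C5, while C3-C9, a triple bond in the reactant, is a double bond in the product. New in `[CH2:5]=[C:9]=[C:3](c1ccc(Cl)cc1)[S:2](C)(=O)=[O:8]` is the allene running through C3, C9 and C5, with C5 as its methylene end; C3 bears the sulfone sulfur and the para-chlorophenyl group, and S2 bears the methyl group, two doubly bonded oxygens and C3.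

The geometries come from B3LYP-D3(BJ)/def2-SVP; the barriers, electronic energies in the gas phase, count from the reactant at its lowest located minimum. -3.7 kcal/mol: by so much this step's barrier moves from M06-2X/def2-TZVP, 32.2 kcal/mol, to ωB97M-V/def2-TZVP, 28.5 kcal/mol. Computed alike, 85 steps of its class show a median move of -2.7 kcal/mol; between -3.8 kcal/mol and -1.9 kcal/mol fall eight of ten moves: this step lies inside that span. Take what M06-2X/def2-TZVP gives for the barrier of a next step computed alike, add the class's median, and the result estimates the ωB97M-V/def2-TZVP barrier within an allowance of 1.1 kcal/mol: eight of ten or more of the steps counted came within the allowance. Taken as it is, this step's barrier at M06-2X/def2-TZVP misses the one at ωB97M-V/def2-TZVP by 3.7 kcal/mol; after the median is added the sum, 29.5 kcal/mol, stands 1.0 kcal/mol away, within the allowance. The 85 steps counted include this step.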